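`C=[C:1](C)[N:5](C)/[CH:7]=[N:4]/N`

Four atoms, C1, N5, C7 and N4, form the ring at the saddle point of the step `C=[C:1](C)[N:5](C)/[CH:7]=[N:4]/N>>C=[C:1](C)[N:4](N)/[CH:7]=[N:5]/C`. In the left-hand structure, C1 carries a methyl group and a methylene end and is bonded to N5. N5 also carries a methyl group and is bonded to C7, and C7 is joined by a double bond to N4, which bears an amino group. In the right-hand structure, C1 stands on N4, and the double bond lies between C7 and N5. The drawings call for four changes in the one step: C1-N4 forms, N5-C1 breaks, N5-C7 rises to a double bond, and C7-N4 drops to a single bond. So C1 passes from one nitrogen to the other.

The saddle point and the minima on both sides of it were optimised at B3LYP-D3(BJ)/def2-SVP in gas phase, and every other level discussed here is a single point on those structures. Three questions are open. How high is the barrier to this shift, what energy separates the two ends of the path, and how far do these values differ from level to level? In what follows, barriers are counted from the minimum at the reactant end of the path; unless something else is named they are given in electronic energy, in the gas phase, at B3LYP-D3(BJ)/def2-SVP.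

The calculation gives a barrier of 58.4 kcal/mol in electronic energy above the minimum at the reactant end of the path at B3LYP-D3(BJ)/def2-SVP in the gas phase. Across the whole step it finds a reaction energy in electronic energy between the minima at the two ends of the path at B3LYP-D3(BJ)/def2-SVP in the gas phase that comes to -1.1 kcal/mol.

Two sets of single points remain. How far does the first stand from the value just given? The computed result is a barrier of 58.5 kcal/mol in electronic energy above the minimum at the reactant end of the path at B3LYP/def2-SVP//B3LYP-D3(BJ)/def2-SVP in the gas phase. For the two ends of the step, the same single points yield a reaction energy in electronic energy between the minima at the two ends of the path at B3LYP/def2-SVP//B3LYP-D3(BJ)/def2-SVP in the gas phase that comes to -1.4 kcal/mol. Set against the level of the geometries, going from B3LYP-D3(BJ)/def2-SVP to B3LYP/def2-SVP//B3LYP-D3(BJ)/def2-SVP, in electronic energy in the gas phase, moves the barrier, counted from the minimum at the reactant end of the path, by 0.1 kcal/mol, which counts as about the same.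

One set of single points is left. Here the calculation arrives at a barrier of 56.7 kcal/mol in electronic energy above the minimum at the reactant end of the path at ωB97M-V/def2-TZVP//B3LYP-D3(BJ)/def2-SVP in the gas phase. The two ends of the step are separated by a reaction energy in electronic energy between the minima at the two ends of the path at ωB97M-V/def2-TZVP//B3LYP-D3(BJ)/def2-SVP in the gas phase that comes to -1.0 kcal/mol. For this saddle point, going from B3LYP-D3(BJ)/def2-SVP to ωB97M-V/def2-TZVP//B3LYP-D3(BJ)/def2-SVP, in electronic energy in the gas phase, lowers the barrier, counted from the minimum at the reactant end of the path, by 1.7 kcal/mol.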